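Which bonds change in `C1CC1C[C:2]1(CC2CC2)[N:6]=[N:8][CH2:3][S:4]1>>C1CC1C[C-:2](CC1CC1)[S+:4]=[CH2:3].[N:8]#[N:6]`, and how high is the barrier of this step?

The bonds to name are the two that break, C3-N8 and N6-C2. The step drawn here, read from left to right, is a loss of dinitrogen from a 2,5-dihydro-1,3,4-thiadiazole to a reactive thiocarbonyl ylide, which goes on to a thiirane in the Barton-Kellogg olefination.

The reactant `[CH2:3]1[N:8]=[N:6][C:2](CC2CC2)(CC2CC2)[S:4]1` is a five-membered ring made of C2, N6, N8, C3 and S4. S4, the ring sulfur, is bonded to both carbons of the ring, and N6 and N8 are joined by a double bond. C2 carries two cyclopropylmethyl groups, while C3 is a methylene carbon. C3-N8 ties the methylene end to one nitrogen, and N6-C2 ties the substituted carbon to the other. Every bond in the products joins atoms that are already bonded in the reactant, and the drawing has no new connection between atoms. With the two bonds broken, the ring is open. N6 and N8 make up `[N:8]#[N:6]`, in which N8-N6 rises to a triple bond. In the open-chain partner `[CH2:3]=[S+:4][C-:2](CC1CC1)CC1CC1`, C3-S4 rises to a double bond, S4 bears a formal positive charge and C2 bears a formal negative charge.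

In the steps of this class one molecule passes through the saddle point; either barrier is a height above the reactant at its lowest located minimum; energies, harmonic frequencies and geometries are from B3LYP-D3(BJ)/def2-SVP, gas phase. The zero-point energy is the vibrational energy left at absolute zero; the saddle point's share less the starting point's is added to the electronic barrier. A correction of -2.8 kcal/mol leads from this step's barrier of 30.1 kcal/mol in electronic energy to 27.3 kcal/mol with zero-point energy. -2.5 kcal/mol is the median correction over 36 of the class's steps, and -2.8 kcal/mol to -2.3 kcal/mol holds four in five of them; the step told here lies at the lower end of that range. Once 2.5 kcal/mol was taken off, the electronic barrier came within the margin, 0.3 kcal/mol, of the barrier with zero-point energy in at least four of five counted steps; estimate a further step likewise. On this step the rule predicts 27.6 kcal/mol, the calculation finds 27.3 kcal/mol, 0.3 kcal/mol away, inside the margin.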